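I take the drawn step as it stands: `Cc1cc(N2CCCS2(=O)=O)c2oc(-c3cc(C#N)c(OC[CH:7]=[CH2:2])[c:1]c3)c(O)c(=O)c2c1>>Cc1cc(N2CCCS2(=O)=O)c2oc(-c3cc(C#N)c4[c:1](c3)[C@@H:7]([CH2:2])CO4)c(O)c(=O)c2c1`. C1 is an aryl ring carbon with an open valence and no hydrogen. One neighbour of C1 is the ring carbon that bears the oxygen. That oxygen holds a methylene group, and the methylene group holds C7. C7 is double-bonded to C2, the terminal methylene. The other neighbour of the oxygen-bearing carbon carries the cyano group. The remaining neighbour of C1 is a ring carbon with a hydrogen.

The drawing shows a five-membered ring closure by an aryl radical onto an allyl group.

Now the bonds. C7-C1 forms. C2-C7 becomes a single bond. No bond breaks. In the product C7 is joined to C1, so a ring closes, and C2 carries the open valence.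

Two questions stay open. How far apart are C7 and C1 at the saddle point? And how much has C2-C7 changed there? The transition state has C7-C1 measuring 2.32 Å in the transition structure, with a C2-C7 distance of 1.34 Å at the saddle. Beside that I put C2-C7 at 1.32 Å at the start of the path, then C2-C7 at 1.48 Å at the end of the path and C7-C1 at 1.52 Å at the product end.

Next, the energy. How large is the barrier, and where does the step finish? For these two numbers, barriers count from the starting minimum, as gas-phase free energy (298 K and 1 atm, Grimme's treatment of low modes). The coordinates and energies stem from OrbMol v2, which is a neural network potential. I commit to the climb first: this step has a 2.7 kcal/mol barrier. The step then closes with a reaction energy of -33.5 kcal/mol from the first minimum to the last. The barrier belongs to one initial conformer. The potential imitates ωB97M-V with def2-TZVPD.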